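Start at the reactant end of the path: two molecules, every bond still as drawn. The whole step, with labels on the reacting atoms, is `CN=[C:5]=[N:8]C.Fc1cc(F)cc([C:3](=[O:4])[OH:9])c1>>C/N=[C:5](/[NH:8]C)[O:4][C:3](c1cc(F)cc(F)c1)=[O:9]`. As drawn, from left to right, this step is an addition of a carboxylic acid to a carbodiimide over a ring of six, giving the O-acylisourea.

Take the carbodiimide `CN=[C:5]=[N:8]C` on its own. Its central carbon is C5, which has a double bond to each of two nitrogens and carries nothing else. One nitrogen is labelled N8, the other has no label, and each bears one methyl group. So the methyl groups stand one atom out from C5, directly on the nitrogens.

Now the acid `[O:4]=[C:3]([OH:9])c1cc(F)cc(F)c1`. This is a benzoic acid with two fluorine atoms on its benzene ring, both meta to the ring carbon that holds the carboxyl group. The two ring carbons next to that one carry hydrogen. The carboxyl carbon is C3: it has a double bond to O4 and a single bond to O9, and O9 carries H9. Six named atoms take part in the step: H9, N8, C5, O4, C3 and O9.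

Then the bonds, going by the drawing. Two bonds form and one breaks. N8-H9 forms, so the hydrogen of the acid ends up on the carbodiimide nitrogen. O9-H9 breaks. C5-O4 forms, which ties the carbonyl oxygen of the acid to the central carbon.

The drawn double bonds shift as well. N8-C5 drops to a single bond, while C5 keeps its double bond to the unlabelled nitrogen. O4-C3 drops to a single bond. C3-O9 rises to a double bond. Note the swap at C3: O9, the hydroxyl oxygen of the acid, is the carbonyl oxygen of the product, and O4, the carbonyl oxygen of the acid, is the bridge between C3 and C5.

The product is `C/N=[C:5](/[NH:8]C)[O:4][C:3](=[O:9])c1cc(F)cc(F)c1`. On C5 it has three neighbours: O4, with the acyl group beyond it; N8, which now bears the former H9 and its methyl group; and the unlabelled nitrogen, still doubly bonded and still bearing its methyl group. The fluorinated ring stays on C3 throughout, as drawn.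

How far a bond has come means the share that it has made of its change in Wiberg bond order between the path's two ends; energies are electronic, at B3LYP-D3(BJ)/def2-SVP, in the gas phase, counted from the complex of the two partners. This step's barrier is 13.8 kcal/mol and its reaction energy -5.7 kcal/mol. At the saddle point N8-H9 measures 1.13 Å (bond order 0.59), C5-O4 measures 2.13 Å (bond order 0.21) and O9-H9 measures 1.40 Å (bond order 0.27). There the three forming and breaking bonds have come 51% of their way on the mean; in its class, 47 steps computed alike, the median is 48% and eight of ten lie between 43% and 51%: this step lies at the upper edge of that span, within a point of its end. Of these steps the half with a reaction energy of -5.9 kcal/mol or under has its saddle points at a median of 47%, the other half at 50%: in this class the bonds have come less far at the saddle points of the more downhill steps; this step is of the less downhill half. Three classes computed alike, in the order of their median reaction energies, each with that median and with the median of how far the bonds have come at its saddle points: a 1,3-dipolar cycloaddition of a nitrile imine to a nitrile, 63 steps: -79.2 kcal/mol, 17%; a 1,3-dipolar cycloaddition of a diazo compound to an alkene, 680 steps: -23.1 kcal/mol, 34%; this step's class, 47 steps: -5.9 kcal/mol, 48%. On a next step of this step's class allow for 5 points to either side of the class's median: eight of ten or more of its steps lie within that; less far the more downhill that next step is. At the more reliable ωB97M-V/def2-TZVP the median reaction energy for the 1,3-dipolar cycloaddition of a diazo compound to an alkene would be about -31 kcal/mol in place of -23.1 kcal/mol.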